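Whoever forecasts this step from the drawing has the structures, the bonds that change, the level and the medium, and no number from the calculation. The reaction as drawn is `CC1(C)C[C@@H:2]2[CH:3]=[N:5][C@H:6]1[N:4]=[N:1]2>>CC1(C)C[CH:2]=[CH:3][N:5]=[CH:6]1.[N:1]#[N:4]`. The step drawn here, read from left to right, is a retro-Diels-Alder loss of dinitrogen from the bicyclic adduct of an azine and an alkene. C2 and C6 are the bridgeheads of the reactant, and three bridges join them: the azo unit of N1 and N4, the imine unit of C3 and N5, and a two-carbon bridge. That last bridge consists of a methylene and a carbon bearing two methyl groups. C2 is bonded to the methylene, while C6 is bonded to the carbon with the two methyl groups. Two bonds break, C2-N1 and N4-C6, and dinitrogen leaves. N1-N4 rises to a triple bond. In the remaining ring, C2-C3 rises to a double bond, N5-C3 drops to a single bond, and C6-N5 rises to a double bond.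

The forecaster reasoned that forming the triple bond should make the overall change strongly favourable. The forecaster judged that the transition state would be central on the path, with the bonds stretched and the product conjugation only partly developed. The forecaster argued that the two breaking bonds would differ. It reasoned that the lone pair on N5 could feed electron density into C6 as N4-C6 lengthened. It thought that the quaternary neighbour of C6 would push that bond toward cleavage as well. The forecaster expected less stabilisation at C2, with its plain methylene and imine carbon as neighbours. The forecaster concluded that N4-C6 would be clearly the more stretched bond at the transition state and that C2-N1 would trail it. The forecaster reasoned that breaking two sigma bonds in one step should demand heat. It thought that the conjugation developing in the product and the uneven breaking of the two bonds would lower that cost.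

The calculation locates a saddle point with a single imaginary frequency of 505i cm-1, and along the path the bonds change in one stage. Unless something else is named, an energy here is an enthalpy at ωB97M-V/def2-TZVP on geometries from B3LYP-D3(BJ)/def2-SVP in the gas phase, and a barrier is counted from the minimum at the reactant end of the path. The step as a whole has a -37.2 kcal/mol reaction energy in enthalpy between the minima at the two ends of the path at ωB97M-V/def2-TZVP//B3LYP-D3(BJ)/def2-SVP in the gas phase. The climb to the saddle point is a barrier in enthalpy above the minimum at the reactant end of the path at ωB97M-V/def2-TZVP//B3LYP-D3(BJ)/def2-SVP in the gas phase that comes to 9.1 kcal/mol; the blind forecast of 33.0 kcal/mol for the barrier in enthalpy above the minimum at the reactant end of the path at ωB97M-V/def2-TZVP//B3LYP-D3(BJ)/def2-SVP in the gas phase was 23.9 kcal/mol too high.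

Geometry comes next: the optimised structure has C2-N1 at 1.51 Å at the reactant end of the path and N4-C6 at 1.51 Å. Taking C2-N1 on its own, the calculation has C2-N1 at 1.87 Å at the transition state; the forecast of 1.95 Å for C2-N1 was 0.08 Å too long, which counts as a hit. For the other breaking bond, the computed structure has N4-C6 at 1.78 Å; the forecast of 2.25 Å for N4-C6 was 0.47 Å too long. N4-C6 at the transition state, 1.78 Å, is shorter than C2-N1, 1.87 Å. The blind forecast that N4-C6 would be clearly the more stretched bond does not hold.

Electronic structure comes next: the bond orders are of Wiberg's kind, in the IAO basis and the charges are IAO charges, at B3LYP-D3(BJ)/def2-SVP. The bond order of C2-N1 at the transition state, 0.55, and that of N4-C6, 0.60, are about the same. The departing azo unit shows a bond order of 2.33 for N1-N4 at the transition state. In the ring, the drawn changes appear as a bond order of 1.26 for C2-C3, a bond order of 1.27 for C6-N5 and a bond order of 1.57 for N5-C3. The pair of breaking bonds has a synchronicity of 0.93 at the transition state. Of the stretching of the two breaking bonds in the imaginary mode, C2-N1 makes up 58%. C2-N1 has covered 41% of the way to its product bond order at the transition state, and N4-C6 has covered 36% of the way to its product bond order. The two breaking bonds have made 38% of their change in bond order on average. The blind forecast that the transition state would be central does not hold: the transition state is early.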